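Which groups sit on or next to the reacting atoms of `CN(C)C(=O)c1cccc[c:9]1[O:3][C:8](C)=[S:7]>>CN(C)C(=O)c1cccc[c:9]1[S:7][C:8](C)=[O:3]`? C9 is a carbon of a benzene ring, and the ring carbon beside it carries a dimethylamide group, joined to the ring through its carbonyl carbon. C8 carries a methyl group.

The step drawn here, read from left to right, is a 1,3 shift of an aryl group from oxygen to sulfur in O-aryl thiono compounds.

What is each molecule? The left side is an aryl thionoacetate, with sulfur as the doubly bonded atom: C9 is joined to O3 by a single bond, O3 is joined to C8 by a single bond, and C8 is joined to S7 by a double bond. The right side is an aryl thioacetate, with oxygen as the doubly bonded atom: C9 is joined to S7, S7 is joined to C8 by a single bond, and C8 is joined to O3 by a double bond.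

Which bonds are new on the product side, and which are gone? C9-S7 is the new bond, and C9-O3 breaks. O3-C8 rises to a double bond, and C8-S7 drops to a single bond.

How many bonded neighbours does each chalcogen atom have on each side? On the left, O3 has two, C9 and C8, and S7 has one, C8. On the right, S7 has two, C9 and C8, and O3 has one, C8. On the right, the sulfur and the dimethylamide group stand on adjacent ring carbons.

Reaction energies are differences between the reactant and the product, each at its lowest located minimum; the geometries come from B3LYP-D3(BJ)/def2-SVP and stay the same at both levels; electronic energies in the gas phase are used throughout.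

This step's reaction energy reads -10.3 kcal/mol at B3LYP-D3(BJ)/def2-SVP and -13.2 kcal/mol at B3LYP-D3(BJ)/def2-TZVP, a shift of -2.9 kcal/mol.

In this class, with 253 steps counted, the median shift is -2.4 kcal/mol and eight of ten fall between -2.9 kcal/mol and -2.2 kcal/mol; this step, one of those counted, lies at the lower end of that span.

For a further step in this class, the reaction energy at B3LYP-D3(BJ)/def2-TZVP is estimated as the one at B3LYP-D3(BJ)/def2-SVP less 2.4 kcal/mol; 0.5 kcal/mol is the margin, as far as that span reaches from the median; the margin is on the shift between the two levels alone, not on how accurate either level is.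

Worked on this step, -10.3 kcal/mol less 2.4 kcal/mol makes -12.7 kcal/mol; the value computed at B3LYP-D3(BJ)/def2-TZVP is -13.2 kcal/mol; the two values lie 0.5 kcal/mol apart, inside the margin; taken over unchanged, the value at B3LYP-D3(BJ)/def2-SVP would lie 2.9 kcal/mol from the one at B3LYP-D3(BJ)/def2-TZVP.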